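Problem. Consider the fragmentation `C[C:3](=[N:5]/[H])/[CH:1]=[CH:4]\[CH:7](O)O>>O[CH2:7]O.C[C:3]#[N:5].[CH:1]#[CH:4]`, in which one chain falls apart into three molecules. How high is the barrier, and which of the two bonds to the migrating hydrogen, N5-H5 or C7-H5, has changed by the greater share at the transition state? Energies are given in electronic energy at B3LYP-D3/TZVP in the gas phase, unless something else is named, and a barrier is counted from the reactant as the data set optimised it on its own. The RGD1 data set gives the energies, at B3LYP-D3/TZVP; ours, on the set's geometries, are the bond orders and charges, at B3LYP-D3(BJ)/def2-SVP; the set assigned the saddle point to this reaction with a trained classifier, and it reports no path followed from it at a DFT level.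

Solution. What has to be known before any number is asked for? The bookkeeping of bonds. In the reactant `[H]/[N:5]=[C:3](C)\[CH:1]=[CH:4]/[CH:7](O)O` the imine nitrogen N5 carries H5 and is doubly bonded to C3, which also bears a methyl group. C3 is bonded to C1, C1 is doubly bonded to C4, and C4 holds C7, the carbon with two hydroxyl groups. The products are `O[CH2:7]O`, `C[C:3]#[N:5]` and `[CH:1]#[CH:4]`. So C7-H5 forms, while N5-H5 breaks, C3-C1 breaks and C7-C4 breaks. Between the drawn structures, the imine double bond becomes the triple bond of the nitrile, and the alkene double bond becomes that of the alkyne.

Which atoms must meet? H5 sits on N5 and has to reach C7. Counting H5, N5, C3, C1, C4 and C7 gives a ring of six reacting atoms at the saddle point.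

What does that ring look like in distances? The calculation gives C7-H5 at 1.28 Å and N5-H5 at 1.41 Å and C3-C1 at 1.72 Å and C7-C4 at 2.42 Å at the transition state.

How far has each bond changed there? A convention is needed for that question: charges are IAO charges and bond orders are Wiberg bond orders in the IAO basis, at B3LYP-D3(BJ)/def2-SVP on the data set's geometries. For the hydrogen transfer, C7-H5 has made 59% of its change in bond order at the transition state, and N5-H5 has made 63% of its change in bond order. The calculation's verdict on the pair is that N5-H5 and C7-H5 are about equally far along at the transition state. What of the bonds of the carbon chain? Here C7-C4 has made 74% of its change in bond order at the transition state, while C3-C1 has made 35% of its change in bond order. Set against each other, C7-C4 is further along than C3-C1 at the transition state.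

Where does the saddle point stand between the two sides? The calculation finds that this is a central transition state, with a synchronicity of 0.87 at the transition state.

How high is the climb? The calculation gives a barrier of 104.6 kcal/mol in electronic energy at B3LYP-D3/TZVP in the gas phase (above the reactant as the data set optimised it on its own). What is the balance between the two sides? It comes out as a 44.3 kcal/mol reaction energy in electronic energy at B3LYP-D3/TZVP in the gas phase (between the molecules of the two sides, each as the data set optimised it on its own). And the way back, from three molecules? For that the calculation gives a reverse barrier of 60.3 kcal/mol in electronic energy at B3LYP-D3/TZVP in the gas phase (above the separate products, each as the data set optimised it on its own).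

The answer: a barrier of 104.6 kcal/mol in electronic energy at B3LYP-D3/TZVP in the gas phase (above the reactant as the data set optimised it on its own); N5-H5 and C7-H5 equally far along at the transition state.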